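`CC[N:1]=[N+:4]=[N-:6].COCC[C:2]#[CH:9]>>CC[n:1]1[n:4][n:6][c:2](CCOC)[cH:9]1`

`C[N:1]=[N+:4]=[N-:6].COCC[C:2]#[CH:9]>>COCC[c:2]1[n:6][n:4][n:1](C)[cH:9]1`

Read from left to right, both reactions drawn here are of one class: each is a 1,3-dipolar cycloaddition of an azide to an alkyne.

The single change between the two structures lies on N1: the ethyl member carries an ethyl group there, and the methyl member carries a methyl group. Everything else in the two drawings is identical. One molecule in each reaction is an organic azide, a chain of three nitrogens, N1, N4 and N6, in which N4 bears a formal positive charge and N6 a formal negative charge. The other molecule, common to both members, is a terminal alkyne: C9 bears a hydrogen, and C2 bears a two-carbon chain that ends in a methoxy group. Two bonds form, N1-C9 and N6-C2, and no bond is drawn as breaking. The changed group sits directly on N1, an atom that gains one of these new bonds. Each product is a triazole, a ring of five atoms running N1, N4, N6, C2, C9. C9-C2, drawn as a triple bond in the alkyne, and N4-N6 both stand in that ring. In the product, N1 bears the group named for each member, C2 bears the methoxyethyl chain, and C9 bears the hydrogen.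

One set of geometries, from B3LYP-D3(BJ)/def2-SVP, serves both levels; electronic energy and the gas phase apply to every barrier here; the zero of both barriers is the separated molecules; which barrier is the lower is said only for gaps over 1.0 kcal/mol.

At B3LYP-D3(BJ)/def2-SVP the barrier is 16.0 kcal/mol for the ethyl member and 14.7 kcal/mol for the methyl member; the gap is 1.3 kcal/mol, and the lower barrier is the methyl member's.

The barriers at ωB97M-V/def2-TZVP are 22.0 kcal/mol for the ethyl member and 20.2 kcal/mol for the methyl member; the methyl member's is the lower by 1.8 kcal/mol.

Between B3LYP-D3(BJ)/def2-SVP and ωB97M-V/def2-TZVP the two barriers move by +6.0 kcal/mol (the ethyl member) and +5.5 kcal/mol (the methyl member); with its sign, as the methyl member's barrier less the ethyl member's, the gap reads -1.3 kcal/mol and then -1.8 kcal/mol: a move of 0.5 kcal/mol.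

Over 697 counted pairs, made of 504 reactions of this class, 6.0 kcal/mol is the median size of a barrier's move and 0.3 kcal/mol that of a gap's; eight of ten gaps move by 0.7 kcal/mol or less; taken over the 370 pairs whose gap is called at B3LYP-D3(BJ)/def2-SVP: the same order at ωB97M-V/def2-TZVP in 315, the other order in 1, too close to call in 54; the class's count takes in this pair too.

Where a further pair of the class comes in, carry the gap over from B3LYP-D3(BJ)/def2-SVP to ωB97M-V/def2-TZVP unchanged and allow 0.7 kcal/mol, which covers eight cases of ten; against a gap's 0.3 kcal/mol, a barrier's own median move is 6.0 kcal/mol: twice as much or more; what is counted is what the change of level does to a pair's gap, not the error of either level.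

With 0.5 kcal/mol, the move of this pair's gap lies within the allowance of 0.7 kcal/mol; the pair's order holds: the methyl member has the lower barrier at B3LYP-D3(BJ)/def2-SVP and at ωB97M-V/def2-TZVP.

How often such an estimate holds was counted on some computed cases of the class; for further cases it may hold less often.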